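`[H]/N=[C:8](/C)[NH:6][C:7](=C)[O:4]C`

Look with me at the ring of four reacting atoms at the saddle point, C8, N6, C7 and O4, and read the reaction that passes through it: `[H]/N=[C:8](/C)[NH:6][C:7](=C)[O:4]C>>[H]/N=[C:8](/C)[O:4]C.C=[C:7]=[NH:6]`. A carbon-oxygen bond forms, a carbon-nitrogen bond breaks, a carbon-oxygen bond breaks and a carbon-nitrogen single bond becomes a double bond: this pattern the step shares with the other members of its class, steps that start from one molecule, all from two public data sets, all recomputed at one level. Of a structure only the changing bonds, and which of them have an atom in common, decide on membership; 10 non-hydrogen atoms is the largest member's size.

What do you have at the start? You have one open-chain molecule, `[H]/N=[C:8](/C)[NH:6][C:7](=C)[O:4]C`, and you can walk along it from C8 to O4. C8 bears a methyl group, a double bond to an unlabelled nitrogen that carries one hydrogen, and a single bond to N6. N6 carries one hydrogen and links C8 to C7. C7 bears a methylene end through a double bond and has a single bond to O4. O4 carries a methyl group and links it to C7.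

Which bonds change? You can read all four from the labels: C8-O4 forms, N6-C8 breaks, C7-O4 breaks, and N6-C7 rises to a double bond. All of this belongs to the same step.

What do you have at the end? You have two molecules. In `[H]/N=[C:8](/C)[O:4]C` the new bond is C8-O4, and C8 now bears O4 with its methyl group. In `C=[C:7]=[NH:6]` the new bond is the N6-C7 double bond, and C7 now bears double bonds to the methylene carbon and to N6.

In this class one molecule passes through the saddle point; level, geometries and harmonic frequencies: B3LYP-D3(BJ)/def2-SVP; an ideal gas, 298.15 K, 1 atm; barriers count from the minimum at the reactant end of the path. Zero-point energy, thermal enthalpy and entropy all change on the way up; the first two changes, and minus the temperature times the third, make the electronic barrier a free energy of activation. In free energy the barrier of this step reads 70.1 kcal/mol, in electronic energy 73.6 kcal/mol: they differ by the correction, -3.5 kcal/mol. Over 134 counted steps of the class: a median correction of -2.9 kcal/mol, -4.4 kcal/mol to -1.5 kcal/mol for four in five; this step's correction lies inside that range. On a further step of the class take 2.9 kcal/mol off the electronic barrier and keep a margin of 1.5 kcal/mol: that held in at least four of five counted steps. The rule's answer for this step is 70.7 kcal/mol, the calculated barrier 70.1 kcal/mol; they part by 0.6 kcal/mol: inside the margin.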